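The structures of `CC(C)(C)[C:9]([CH+]/[CH:1]=[CH:7]/F)=[CH2:4]>>CC(C)(C)[C+:9]1C=[CH:1][C@H:7](F)[CH2:4]1` show what surrounds the reacting atoms. C7 carries a fluorine atom and one hydrogen, and a double bond joins it to C1. C4 is a methylene end, joined by a double bond to C9, and C9 also bears the tert-butyl group. Between C9 and C1 stands a carbon with one hydrogen and the formal positive charge. The fluorine atom therefore sits directly on one terminus of the five-carbon chain, and the tert-butyl group sits next to the other.

The step drawn here, read from left to right, is a 4 pi electrocyclic ring closure of a pentadienyl cation.

C4-C7 is the new bond. C4-C9 drops to a single bond, and C1-C7 drops to a single bond. In the product the formal positive charge stands on C9, and a double bond links C1 to the carbon that held the charge in the reactant. The product is drawn with a five-membered ring, and the fluorine-bearing carbon is drawn with a defined configuration.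

Several matters stay open at this stage. How long is C4-C7 at the transition state, and how much bond order has it gained there? What remains of the two drawn double bonds? What charges do C4 and C7 carry as they approach each other? Where between reactant and product does the saddle point lie? How high is the barrier, and where does the step end?

For the electronic description, bond orders are Wiberg bond orders in the IAO basis and charges are IAO charges, at B3LYP-D3(BJ)/def2-SVP. The optimised transition state has a C4-C7 distance of 2.31 Å at the transition state and a bond order of 0.31 for C4-C7. The two bonds drawn double in the reactant carry a bond order of 1.48 for C4-C9 and a bond order of 1.33 for C1-C7.

On the two atoms being joined, the calculation places -0.17 e on C4 at the reactant end of the path and -0.20 e on C4 at the transition state. The fluorine-bearing terminus carries 0.32 e on C7 at the reactant end of the path and 0.28 e on C7 at the transition state.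

As for the position of the saddle point, C4-C7 stands at 26% of its change in bond order, and the transition state is early. Along the path the bonds change in one stage. The closed ring has a C4-C7 distance of 1.54 Å at the product end of the path.

That leaves the energetics. For these, unless something else is named, an energy here is an electronic energy at ωB97M-V/def2-TZVP on geometries from B3LYP-D3(BJ)/def2-SVP in the gas phase, and a barrier is counted from the reactant at its lowest located minimum. The climb to the saddle point comes out as a barrier in electronic energy above the reactant at its lowest located minimum at ωB97M-V/def2-TZVP//B3LYP-D3(BJ)/def2-SVP in the gas phase that comes to 5.4 kcal/mol. For the step as a whole, the calculation gives a reaction energy of -22.3 kcal/mol in electronic energy between the separate, relaxed molecules of the two sides at ωB97M-V/def2-TZVP//B3LYP-D3(BJ)/def2-SVP in the gas phase.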